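Question: in the step `O=[C:6]=[CH:2]Cl.FC(F)C[CH:8]=[O:5]>>O=[C:6]1[C@H:2](Cl)[C@H:8](CC(F)F)[O:5]1`, which bonds change between the labelled atoms, and how high is its barrier?

Two new bonds have to be made, C2-C8 and C6-O5; C2-C6 drops to a single bond, and C8-O5 drops to a single bond. The step drawn here, read from left to right, is a [2+2] cycloaddition of a ketene with a carbonyl compound to a beta-lactone.

The ketene is `O=[C:6]=[CH:2]Cl`. Its central carbon C6 is double-bonded to C2 on one side and to the terminal oxygen atom on the other. C2, the end carbon, bears one hydrogen and one chlorine. The carbonyl compound is the aldehyde `[O:5]=[CH:8]CC(F)F`. Its carbonyl carbon C8 is double-bonded to O5 and bears one hydrogen and a methylene group. That methylene group is attached to a terminal carbon bearing two fluorines and one hydrogen. Neither molecule contains a ring, and neither carries a formal charge.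

The new bond C2-C8 joins the chlorine-bearing end of the ketene to the aldehyde carbon. The new bond C6-O5 joins the central ketene carbon to the aldehyde oxygen. Nothing leaves: every atom of both molecules ends up in the one product, `O=[C:6]1[O:5][C@@H:8](CC(F)F)[C@H:2]1Cl`. What is new in it is a four-membered ring, running C6, C2, C8, O5. C6 now bears its oxygen as a carbonyl group outside the ring, C2 keeps its hydrogen and chlorine, and C8 keeps its hydrogen and the fluorinated side chain. As drawn, C2 and C8 are both stereocentres, with one defined relative configuration.

Counted from the separated molecules: electronic energies, gas phase, geometries from B3LYP-D3(BJ)/def2-SVP throughout. 24.7 kcal/mol at M06-2X/def2-TZVP, 24.3 kcal/mol at ωB97M-V/def2-TZVP: this step's barrier moves by -0.4 kcal/mol between the two. Of its class 357 steps are computed alike: for them that move has a median of -0.9 kcal/mol, and eight of ten lie between -1.3 kcal/mol and 0.0 kcal/mol: this step lies inside that span. Add the class's median to a barrier at M06-2X/def2-TZVP: in eight of ten or more of these steps the sum lay within 0.9 kcal/mol of the barrier at ωB97M-V/def2-TZVP; on a next step of the class allow for as much. Tried on this step: 23.8 kcal/mol expected, 24.3 kcal/mol found at ωB97M-V/def2-TZVP: off by 0.5 kcal/mol, inside the allowance.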